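Let us begin with what is drawn on the board, the acetamido member as a full reaction: `C[N+:6](=[CH2:2])[CH2-:7].CC(=O)N[CH:3]=[CH2:1]>>CC(=O)N[C@H:3]1[CH2:7][N:6](C)[CH2:2][CH2:1]1`. The dipole has methylene ends at C2 and C7 and a methyl group on N6. The alkene has a bare methylene end at C1 and its group on C3. For the second member we swap that group alone, and the alkene becomes `COC(=O)O[CH:3]=[CH2:1]`. In the acetamido group a nitrogen is attached to C3. In the methoxycarbonyloxy group an oxygen is attached there. Two bonds form, C2-C1 and C7-C3, and a five-membered ring closes. The change sits directly on C3, an atom that gains a bond. We follow the exo path in both members.

What would one say from the structures alone? The forecaster pictured the dipole pushing electrons from its filled orbital into the empty orbital of the alkene. The forecaster reasoned that nitrogen would be the stronger lone-pair donor into the alkene. The forecaster judged that the acetamido alkene would stay the richer in electrons despite its acetyl group. That should raise its empty orbital and worsen the match with the dipole. The forecaster expected the oxygen and the carbonate carbonyl to pull the empty orbital of the other alkene down. The forecaster concluded that the methoxycarbonyloxy member would have the lower barrier by a moderate margin.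

What follows is electronic energy at ωB97M-V/def2-TZVP on geometries from B3LYP-D3(BJ)/def2-SVP in the gas phase wherever nothing else is named, with each barrier counted from the separated molecules. The blind forecast that the methoxycarbonyloxy member would have the lower barrier holds: the barrier in electronic energy above the separated molecules at ωB97M-V/def2-TZVP//B3LYP-D3(BJ)/def2-SVP in the gas phase for the methoxycarbonyloxy member, -1.8 kcal/mol, is lower than that for the acetamido member, 1.4 kcal/mol. On the margin, the blind forecast of 1.5 kcal/mol for the gap by which the methoxycarbonyloxy member would lie below the other, both barriers taken in electronic energy above the separated molecules at ωB97M-V/def2-TZVP//B3LYP-D3(BJ)/def2-SVP in the gas phase, came out 1.7 kcal/mol too small, which counts as a hit. Across the pair, the barrier in electronic energy above the separated molecules at ωB97M-V/def2-TZVP//B3LYP-D3(BJ)/def2-SVP in the gas phase of the methoxycarbonyloxy member lies 3.2 kcal/mol below that of the acetamido member.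

Now we look at each transition state in turn, starting at the atom that carries the change. The group sits on C3. The bond to ask about next is C7-C3. How long is it in each member? C7-C3 at the transition state of the acetamido member, 2.57 Å, is longer than that bond at the transition state of the methoxycarbonyloxy member, 2.49 Å. Bond orders are Wiberg bond orders in the IAO basis, at B3LYP-D3(BJ)/def2-SVP. How far has that bond come? The share of its change in bond order that C7-C3 has made at the transition state of the acetamido member, 25%, is larger than that at the transition state of the methoxycarbonyloxy member, 19%.

Then we cross to the unsubstituted end of the alkene, where C1 meets C2. How long is this bond? C2-C1 at the transition state of the acetamido member, 2.35 Å, is shorter than that bond at the transition state of the methoxycarbonyloxy member, 2.51 Å. As for its progress, the share of its change in bond order that C2-C1 has made at the transition state of the methoxycarbonyloxy member, 20%, is smaller than that at the transition state of the acetamido member, 30%.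

Inside each member we can set the two new bonds side by side. C2-C1 at the transition state of the acetamido member, 2.35 Å, is shorter than C7-C3, 2.57 Å. C2-C1 at the transition state of the methoxycarbonyloxy member, 2.51 Å, and C7-C3, 2.49 Å, are about the same, and C2-C1 and C7-C3 are about equally far along at the transition state of the methoxycarbonyloxy member. Where on the path do these saddle points stand? The transition state is early in both members.

Where does the step end? The acetamido member closes to the ring `CC(=O)N[C@@H]1CCN(C)C1`. The reaction energy in electronic energy between the separate, relaxed molecules of the two sides at ωB97M-V/def2-TZVP//B3LYP-D3(BJ)/def2-SVP in the gas phase for the methoxycarbonyloxy member, -75.8 kcal/mol, is lower than that for the acetamido member, -72.4 kcal/mol.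

There is one further pair of barriers for the board. The barrier in electronic energy above the separated molecules at B3LYP-D3(BJ)/def2-SVP in the gas phase for the methoxycarbonyloxy member, -4.9 kcal/mol, is lower than that for the acetamido member, -2.0 kcal/mol.

Does the C7-C3 distance at the transition state go along with the barrier here?

In this pair the lower barrier in electronic energy above the separated molecules at ωB97M-V/def2-TZVP//B3LYP-D3(BJ)/def2-SVP in the gas phase goes with the shorter C7-C3 distance at the transition state.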